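Bonds to make and break, read from `C/[N:2]=[N+:3](\C)[N-:4]c1ccccc1.[CH:5]#[CH:6]>>C[N:2]1[N:3](C)[N:4](c2ccccc2)[CH:6]=[CH:5]1`: two form, N2-C5 and N4-C6, and no bond breaks outright. The step drawn here, read from left to right, is a 1,3-dipolar cycloaddition of an azimine to an alkyne. The azimine `C/[N:2]=[N+:3](\C)[N-:4]c1ccccc1` is a chain of three nitrogens, N2, N3 and N4. N2 carries a methyl group and a double bond to N3. N3, the middle atom, carries the second methyl group and a formal plus charge, and a single bond links it to N4. N4 carries the phenyl group and a formal minus charge. The alkyne `[CH:5]#[CH:6]` is plain acetylene: C5 and C6 share the triple bond and each carries one hydrogen. Both carbons carry the same thing, so the labels alone tell them apart. The two ends of the nitrogen chain are where the carbons attach: N2 takes C5, N4 takes C6, and N3 gets no new bond. N2-N3 drops to a single bond. C5-C6 drops from a triple bond to a double bond. The methyl groups and the phenyl group stay on the same nitrogens, with their own bonds untouched. At the saddle point the reacting atoms, N2, N3, N4, C6 and C5, form a ring of five atoms. What is new in `C[N:2]1[CH:5]=[CH:6][N:4](c2ccccc2)[N:3]1C` is a five-membered ring closed by N2-C5 and N4-C6, holding all three nitrogens and the C5-C6 double bond. The formal charges are gone: N2 now bears a methyl group and C5, N3 a methyl group, N4 the phenyl group and C6, each nitrogen with three single bonds. The geometries come from B3LYP-D3(BJ)/def2-SVP; the barriers, electronic energies in the gas phase, count from the separated molecules. -0.3 kcal/mol: by so much this step's barrier moves from M06-2X/def2-TZVP, 13.6 kcal/mol, to ωB97M-V/def2-TZVP, 13.3 kcal/mol. For that change the class's median is -0.9 kcal/mol over 255 steps computed alike; eight of ten lie between -1.7 kcal/mol and -0.2 kcal/mol; this step lies inside that span. Add the class's median to a barrier at M06-2X/def2-TZVP: in eight of ten or more of these steps the sum lay within 0.8 kcal/mol of the barrier at ωB97M-V/def2-TZVP; on a next step of the class allow for as much. This step's own sum, 12.7 kcal/mol, misses its barrier at ωB97M-V/def2-TZVP by 0.6 kcal/mol: within the allowance.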